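How high a barrier separates the two sides of `C[CH:8]=[N+:2]=[N-:7].CO[C:5]#[CH:4]>>CO[C:5]1=[CH:4][C@H:8](C)[N:2]=[N:7]1`? As drawn, from left to right, this step is a 1,3-dipolar cycloaddition of a diazo compound to an alkyne. Partner A is `C[CH:8]=[N+:2]=[N-:7]`, which bears N2, N7 and C8, and partner B is `[CH:4]#[C:5]OC`, which bears C4 and C5.

Before asking about any height, read the drawing. In partner A, C8 carries a methyl group and a hydrogen and is drawn double-bonded to N2, which is drawn double-bonded to the terminal nitrogen, N7. In partner B, C4 carries a hydrogen, C5 carries the methoxy group, and a triple bond joins them. Two bonds form: C8-C4 and N7-C5. The product is a five-membered ring of C4, C5, N7, N2 and C8. C8-N2 drops to a single bond, and C4-C5 drops to a double bond. The methoxy group ends up on the ring carbon bonded to N7, the methyl group on the ring carbon bonded to N2. Two things remain open. How far apart do the reacting ends stand at the saddle point, and does anything interrupt the path there?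

The optimised saddle point has a single imaginary frequency of 465i cm-1, and its reacting atoms form a ring of five atoms. Its two new contacts have lengths of 2.26 Å for C8-C4 and 2.48 Å for N7-C5 at the transition state. For scale, the finished ring has a C8-C4 distance of 1.49 Å at the product end of the path and an N7-C5 distance of 1.43 Å.

A distance alone is a weak witness, though. What do those contacts amount to as bonds? The bond orders are of Wiberg's kind, in the IAO basis, at B3LYP-D3(BJ)/def2-SVP. On that count the saddle point has a bond order of 0.28 for C8-C4 at the transition state and a bond order of 0.20 for N7-C5. And what of the bonds that the partners bring with them? They stand at a bond order of 1.34 for C8-N2, a bond order of 2.47 for C4-C5 and a bond order of 2.27 for N2-N7. On average the two forming bonds stand at 23% of their change in bond order. This is an early transition state. Does the path pause anywhere on the way? The path runs in one stage, with a synchronicity of 0.81 at the transition state.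

Which pairing of frontier orbitals lies closer in energy? In the calculation, the gap from the HOMO of partner A to the LUMO of partner B at B3LYP-D3(BJ)/def2-SVP, 7.0 eV, is larger than the gap from the HOMO of partner B to the LUMO of partner A at B3LYP-D3(BJ)/def2-SVP, 5.4 eV.

Energies come next, and their terms need fixing: energies are given in free energy (low modes after Grimme, 1 M) at ωB97M-V/def2-TZVP//B3LYP-D3(BJ)/def2-SVP in the gas phase and a barrier is counted from the complex of the two partners, unless something else is named. What does it cost to bend each partner into its shape at the saddle point? The answer comes as a pair of costs: the electronic distortion energy of partner B at B3LYP-D3(BJ)/def2-SVP in the gas phase, 11.1 kcal/mol, is smaller than that of partner A, 13.3 kcal/mol. Opposite those costs stands an electronic interaction energy of -12.9 kcal/mol between the two distorted partners at the transition state at B3LYP-D3(BJ)/def2-SVP in the gas phase.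

Now the height itself. The climb from the complex comes out as a barrier of 20.9 kcal/mol at ωB97M-V/def2-TZVP//B3LYP-D3(BJ)/def2-SVP in the gas phase, in free energy (low modes after Grimme, 1 M), above the complex of the two partners. And where does the step end? The path closes with a -57.5 kcal/mol reaction energy at ωB97M-V/def2-TZVP//B3LYP-D3(BJ)/def2-SVP in the gas phase, in free energy (low modes after Grimme, 1 M), between the minima at the two ends of the path.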